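`CC[N:4]=[N+:5]=[N-:2].CS(=O)(=O)[C:3](C)=[CH2:9]`

The bonds to be made run from N4 and N2 of the azide `CC[N:4]=[N+:5]=[N-:2]` to C3 and C9 of the alkene `CS(=O)(=O)[C:3](C)=[CH2:9]`. Two bonds form, and none has to break outright as drawn: N4-N5 drops to a single bond, and C3-C9 drops to a single bond. Read the azide from the ethyl end. N4 carries the ethyl group, N5 stands in the middle, and N2 is the terminal nitrogen with nothing else on it. On the alkene, C3 carries a methyl group and the methylsulfonyl group, while C9 is the unsubstituted methylene end. N5 takes no new bond to carbon. It stays between N4 and N2, and a five-membered ring closes through N4, N5, N2, C9 and C3.

The azide has two ends and the alkene has two ends, and they can be paired in two ways. On the substituted carbon at substituted nitrogen path, N4-C3 and N2-C9 form, giving `CC[N:4]1[N:5]=[N:2][CH2:9][C@@:3]1(C)S(C)(=O)=O`. On the substituted carbon at terminal nitrogen path, N4-C9 and N2-C3 form, giving `CC[N:4]1[CH2:9][C@@:3](C)(S(C)(=O)=O)[N:2]=[N:5]1`. The atoms are the same and the ring size is the same, and on a scheme the two rings are easy to confuse. The place to check is the nitrogen with the ethyl group: on one path it ends up bonded to C3, with the methyl and methylsulfonyl groups, and on the other to the methylene C9.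

That leaves plain questions for each path. How close have the reacting atoms come at the transition state? How high is the barrier? Is there a gap between the two barriers worth naming? Does one product lie deeper than the other?

Each path passes through a transition state where the reacting atoms form a ring of five atoms. Taking the two in turn, the optimised structures show N4-C3 at 2.13 Å and N2-C9 at 2.02 Å at the transition state of the substituted carbon at substituted nitrogen path. The rival pairing comes to N4-C9 at 2.08 Å and N2-C3 at 2.24 Å at the transition state of the substituted carbon at terminal nitrogen path. How far have these structures moved from the starting molecules? For bond changes, the bond orders are of Wiberg's kind, in the IAO basis, at B3LYP-D3(BJ)/def2-SVP. In the calculation, the transition state is early in both paths, and the two paths are about the same in the mean share of their change in bond order that the two forming bonds have made and the synchronicity, all at the transition state.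

Now the heights. On the energies, unless something else is named, an energy here is an electronic energy at ωB97M-V/def2-TZVP on geometries from B3LYP-D3(BJ)/def2-SVP in the gas phase and a barrier is counted from the separated molecules. As for the two barriers, the barrier in electronic energy above the separated molecules at ωB97M-V/def2-TZVP//B3LYP-D3(BJ)/def2-SVP in the gas phase on the substituted carbon at terminal nitrogen path, 15.4 kcal/mol, and that on the substituted carbon at substituted nitrogen path, 15.3 kcal/mol, are about the same. Set side by side, the barrier in electronic energy above the separated molecules at ωB97M-V/def2-TZVP//B3LYP-D3(BJ)/def2-SVP in the gas phase of the substituted carbon at substituted nitrogen path and that of the substituted carbon at terminal nitrogen path lie 0.1 kcal/mol apart, which counts as about the same. On the choice between the two pairings, the substituted carbon at substituted nitrogen path and the substituted carbon at terminal nitrogen path lie too close to name a winner.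

What differs between the two saddle points, then? Look at each pair of forming bonds in turn, and ask which gap between the atoms is the shorter. Where C3 goes to N4, N2-C9 at the transition state of the substituted carbon at substituted nitrogen path, 2.02 Å, is shorter than N4-C3, 2.13 Å. Where C3 goes to N2, N2-C3 at the transition state of the substituted carbon at terminal nitrogen path, 2.24 Å, is longer than N4-C9, 2.08 Å.

And the two rings at the end of the paths? Here the reaction energy in electronic energy between the separate, relaxed molecules of the two sides at ωB97M-V/def2-TZVP//B3LYP-D3(BJ)/def2-SVP in the gas phase on the substituted carbon at terminal nitrogen path, -33.3 kcal/mol, and that on the substituted carbon at substituted nitrogen path, -32.6 kcal/mol, are about the same.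

What does the method behind the geometries give for the same two saddle points? Computed that way, the barrier in electronic energy above the separated molecules at B3LYP-D3(BJ)/def2-SVP in the gas phase on the substituted carbon at terminal nitrogen path, 8.1 kcal/mol, is higher than that on the substituted carbon at substituted nitrogen path, 6.1 kcal/mol.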